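`CC(=O)OC[C:7](=[CH2:5])[CH2:9][O:3][C:2](C)=[S:6]`

S6-C5 has to form and O3-C9 has to break on the way through `CC(=O)OC[C:7](=[CH2:5])[CH2:9][O:3][C:2](C)=[S:6]>>CC(=O)OC[C:7]([CH2:5][S:6][C:2](C)=[O:3])=[CH2:9]`. The step drawn here, read from left to right, is a concerted [3,3] rearrangement of an O-allylic thiono compound to the S-allylic thiolo compound. The drawn structures ask for more than those two bonds: C2-O3 rises to a double bond, S6-C2 drops to a single bond, C9-C7 rises to a double bond, and C7-C5 drops to a single bond. At the transition state the reacting atoms form a ring of six atoms, a chair.

Before anyone quotes a barrier for this, what has to be known? Which kind of energy is meant? From which point is it counted? And where does the step end?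

A convention comes first: energies are given in electronic energy at ωB97M-V/def2-TZVP//B3LYP-D3(BJ)/def2-SVP in the gas phase, unless something else is named, and a barrier is counted from the reactant at its lowest located minimum. On that footing, the calculation gives a barrier of 34.0 kcal/mol at ωB97M-V/def2-TZVP//B3LYP-D3(BJ)/def2-SVP in the gas phase, in electronic energy, above the reactant at its lowest located minimum.

What happens to that figure once the molecule vibrates, even at its lowest level? With zero-point energy in the count, the saddle point stands at a barrier of 32.5 kcal/mol at ωB97M-V/def2-TZVP//B3LYP-D3(BJ)/def2-SVP in the gas phase, in electronic energy with zero-point energy, above the reactant at its lowest located minimum. As for the correction alone, going from electronic energy to electronic energy with zero-point energy at B3LYP-D3(BJ)/def2-SVP in the gas phase lowers the barrier, counted from the reactant at its lowest located minimum, by 1.5 kcal/mol.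

The next question concerns heat. The enthalpy of activation is the difference in enthalpy between the transition state and the reactant, with vibrational, rotational and translational energy counted at the chosen temperature. For this step the computed value is a barrier of 32.2 kcal/mol at ωB97M-V/def2-TZVP//B3LYP-D3(BJ)/def2-SVP in the gas phase, in enthalpy, above the reactant at its lowest located minimum.

Can free energy be trusted to tell the same tale? That has to be checked, and the harmonic treatment comes first, with a barrier of 33.4 kcal/mol at ωB97M-V/def2-TZVP//B3LYP-D3(BJ)/def2-SVP in the gas phase, in free energy (harmonic, 1 atm), above the reactant at its lowest located minimum. Seen as a shift, going from electronic energy to free energy (harmonic, 1 atm) at B3LYP-D3(BJ)/def2-SVP in the gas phase moves the barrier, counted from the reactant at its lowest located minimum, by 0.6 kcal/mol, which counts as about the same.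

How much hangs on the treatment of the low modes? The answer is a barrier of 33.1 kcal/mol at ωB97M-V/def2-TZVP//B3LYP-D3(BJ)/def2-SVP in the gas phase, in free energy (low modes after Grimme, 1 atm), above the reactant at its lowest located minimum.

And the standard state? A sceptic tries the other one for both treatments. The low-mode treatment then has a barrier of 33.1 kcal/mol at ωB97M-V/def2-TZVP//B3LYP-D3(BJ)/def2-SVP in the gas phase, in free energy (low modes after Grimme, 1 M), above the reactant at its lowest located minimum, and the harmonic treatment has a barrier of 33.4 kcal/mol at ωB97M-V/def2-TZVP//B3LYP-D3(BJ)/def2-SVP in the gas phase, in free energy (harmonic, 1 M), above the reactant at its lowest located minimum.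

That leaves the starting point of the count. Every barrier so far starts from the reactant at its lowest located minimum. The path itself begins at a minimum of its own, at its reactant end. Counted from there, the step has a barrier of 33.2 kcal/mol at ωB97M-V/def2-TZVP//B3LYP-D3(BJ)/def2-SVP in the gas phase, in electronic energy, above the minimum at the reactant end of the path.

Where does the step lead? The step has a -13.1 kcal/mol reaction energy at B3LYP-D3(BJ)/def2-SVP in the gas phase, in electronic energy, between the minima at the two ends of the path. The step shows a -14.2 kcal/mol reaction energy at ωB97M-V/def2-TZVP//B3LYP-D3(BJ)/def2-SVP in the gas phase, in electronic energy, between the minima at the two ends of the path.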